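`C[C@H](Oc1ccc(Cl)cc1Cl)[C:5](CCc1ccc(F)cc1)=[O:2].[RuH:3]<-1<-2<-3<-4<-5<-6([N](CC[NH2:6]1)S(=O)(=O)c1ccc(C)cc1)<-[cH]1[cH]6[cH]5[cH]2[cH]3[cH]41`

Next to Ru3 sit the hydride H3, the amine nitrogen N6, which carries H6 and a further hydrogen, a sulfonamide nitrogen and an arene ring, and beside this ruthenium hydride complex lies its ketone partner: `C[C@H](Oc1ccc(Cl)cc1Cl)[C:5](CCc1ccc(F)cc1)=[O:2].[RuH:3]<-1<-2<-3<-4<-5<-6([N](CC[NH2:6]1)S(=O)(=O)c1ccc(C)cc1)<-[cH]1[cH]6[cH]5[cH]2[cH]3[cH]41>>C[C@H](Oc1ccc(Cl)cc1Cl)[C@H:5](CCc1ccc(F)cc1)[OH:2].[Ru:3]<-1<-2<-3<-4<-56([N](S(=O)(c7ccc(C)cc7)=O)CC[NH:6]6)<-[cH]6[cH]5[cH]4[cH]1[cH]2[cH]63`

The neural network potential OrbMol v2 yielded geometries and energies. An arrow shows a ligand atom that lends electrons to the metal, and neighbouring carbons with arrows are held side-on as one unit. Read that way, N6 and the sulfonamide nitrogen are joined by an ethane bridge, and together they form a chelate ring with the metal. The ligands on Ru3 at the start include benzene and a tosylated ethylenediamine. The ketone carbon C5 carries O2, a fluorophenylethyl group and a stereocentre bearing methyl and dichlorophenoxy groups. That stereocentre stays as drawn throughout, while C5 gains a defined configuration in the product.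

As drawn, the step is a transfer of two hydrogens, one from ruthenium and one from nitrogen, to a carbonyl group. As drawn, C5-H3 and O2-H6 form while Ru3-H3 and N6-H6 break. On the metal side, N6 keeps its further hydrogen and stays on Ru3, and the arene ring and sulfonamide nitrogen remain in place. On the organic side, O2 ends as a hydroxyl group and C5 as a secondary alcohol carbon.

The drawing leaves several matters open. Do the partners stay together? The two molecules lie together as a single complex at the start and at the end. Is there a stop on the way between the hydrogen movements? The path runs through to the alcohol, and it is less sure that no ion pair, with the hydride alone moved, lies on the way behind a saddle point of its own. What do the end points look like? No bond lengths are given for the start and the end, as too few were checked. How far has each hydrogen travelled at the transition state? The hydride still bridges metal and carbon at the saddle point, nearer to carbon, while the proton is on the move.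

On the hydride side, at the top of the barrier Ru3-H3 stands at 1.93 Å, and C5-H3 is 1.22 Å at the top of the barrier. On the proton side, N6-H6 measures 1.17 Å at the top of the barrier, and at the top of the barrier O2-H6 reads 1.33 Å. The carbonyl bond and the nitrogen contact on the metal complete the picture: at the top of the barrier O2-C5 stands at 1.33 Å, and Ru3-N6 reads 2.09 Å at the top of the barrier. The angles at the moving hydrogens read as follows: at the top of the barrier the angle Ru3-H3-C5 comes to 150°, and the angle N6-H6-O2 is 166° at the top of the barrier.

OrbMol v2 was fitted to ωB97M-V/def2-TZVPD; a small network trained at that level on similar steps corrected the electronic energies. The energies take the same points in turn. Values are gas-phase electronic energy, counted from the starting minimum. The step passes over a saddle point 19.4 kcal/mol above the start. The barrier is counted from one conformer and arrangement of the partners, and a lower one is not ruled out. Counted from the start, the final form is 7.9 kcal/mol higher. The saddle point then presents a barrier that comes to 11.5 kcal/mol for the way back. Zero-point energy is left out of the electronic energies, while a hydrogen moves in this step. The earlier and later steps of the cycle were left out.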